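`C[C:2]1=[N+:7]([O-:4])CCC1.CC[C:6]#[C:3]C`

The reacting atoms form a ring of five: C2, N7 and O4 come from one molecule, C3 and C6 from the other. The step as drawn is `C[C:2]1=[N+:7]([O-:4])CCC1.CC[C:6]#[C:3]C>>CC[C:6]1=[C:3](C)[C@@:2]2(C)CCC[N:7]2[O:4]1`. The step drawn here, read from left to right, is a 1,3-dipolar cycloaddition of a nitrone to an alkyne.

The molecule `C[C:2]1=[N+:7]([O-:4])CCC1` contains a ring of five atoms, closed by three methylene groups between N7 and C2. A methyl group sits on C2, and C2 is doubly bonded to N7. N7 carries a formal positive charge, and O4, attached to it, carries a formal negative charge. In `C[C:3]#[C:6]CC`, C3 and C6 are joined by a triple bond; C3 bears a methyl group and C6 an ethyl group, and the product keeps both groups on these atoms.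

Reading across the arrow, two bonds form, C2-C3 and O4-C6. C2-N7 drops to a single bond. C3-C6 is drawn as a double bond in the product, and the formal charges on N7 and O4 are gone. The new ring runs through C2, C3, C6, O4 and N7 and shares C2-N7 with the old one. C2 now carries the methyl group, C3, N7 and a ring methylene group. The drawing leaves open what this change costs in energy and where along the path its transition state stands.

For the numbers that come next, the level is B3LYP-D3(BJ)/def2-SVP in the gas phase and the energies are given in electronic energy, unless something else is named; a barrier is counted from the complex of the two partners. In addition, the bond orders are of Wiberg's kind, in the IAO basis. The path has a single stage.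

The atoms to watch on the climb are C2 and C3, and O4 and C6, the two pairs that carry the new bonds. At 25% of the stretch of the path in which the bonds change the electronic energy at B3LYP-D3(BJ)/def2-SVP in the gas phase is 17.8 kcal/mol above the complex of the two partners, with C2-C3 at 2.43 Å (bond order 0.15), O4-C6 at 2.26 Å (0.16).

Where does the transition state lie? The transition state comes at 42% of the stretch of the path in which the bonds change.

How high does it stand? The calculation gives the step a 20.8 kcal/mol barrier above the complex of the two partners, in electronic energy at B3LYP-D3(BJ)/def2-SVP in the gas phase and a 23.4 kcal/mol barrier above the complex of the two partners, in electronic energy at ωB97M-V/def2-TZVP//B3LYP-D3(BJ)/def2-SVP in the gas phase.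

How far have the two forming bonds come at that point? At the transition state the two forming bonds stand, on average, at 32% of their change in bond order; under 40% counts as early and over 60% as late, so it is early; the per cent of the stretch measures something else, the place on the way.

Beyond the transition state, the same two pairs of atoms, C2 and C3, O4 and C6, remain the ones to watch. At 96% of the stretch of the path in which the bonds change the electronic energy at B3LYP-D3(BJ)/def2-SVP in the gas phase is 19.7 kcal/mol below the complex of the two partners, with C2-C3 at 1.60 Å (bond order 0.92), O4-C6 at 1.46 Å (0.95). At 96% of that stretch the path is not yet at its end: the energy there lies 13.3 kcal/mol above the minimum at the product end of the path. For the whole step the calculation finds a reaction energy of -33.0 kcal/mol between the minima at the two ends of the path, in electronic energy at B3LYP-D3(BJ)/def2-SVP in the gas phase.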